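`C/[CH:2]=[CH:4]/Br.Fc1c(F)c(F)c([C:5](=[O:6])[O:7][OH:1])c(F)c1F>>C[C@@H:2]1[C@@H:4](Br)[O:1]1.Fc1c(F)c(F)c([C:5]([OH:6])=[O:7])c(F)c1F`

`C/[CH:2]=[CH:4]/C.Fc1c(F)c(F)c([C:5](=[O:6])[O:7][OH:1])c(F)c1F>>C[C@@H:2]1[C@@H:4](C)[O:1]1.Fc1c(F)c(F)c([C:5]([OH:6])=[O:7])c(F)c1F`

The two reactions shown share their class: either one, taken from left to right as drawn, is an epoxidation of an alkene by a peracid (the Prilezhaev reaction).

One group separates the two reactions: on C4 the bromo member carries a bromine atom and the methyl member a methyl group. The left-hand side of each reaction holds two molecules. One is an alkene with a double bond between C2 and C4, and a methyl group on C2. The other, identical in both members, is a peracid: a pentafluorophenyl ring is attached to C5, which bears the carbonyl oxygen O6 and the peroxy oxygen O7; O7 is bonded to O1, and O1 carries H1. The right-hand side of each reaction also holds two molecules: an epoxide and the carboxylic acid with the pentafluorophenyl ring. The epoxide is a three-membered ring of two carbons and one oxygen. Its ring atoms are C2, C4 and O1. The right-hand side has three bonds that the left-hand side lacks: C2-O1, C4-O1 and H1-O6. Two bonds of the left-hand side are gone: O1-H1 and O1-O7. C2-C4 drops to a single bond. C5-O6 drops to a single bond. O7-C5 rises to a double bond. The changed group stands directly on C4, an atom whose bonds change: on the left-hand side C4 is a carbon of the double bond, and on the right-hand side it is a ring carbon bonded to O1 and C2.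

The four numbers rest on the structures optimised in the gas phase; what is compared throughout is the electronic reaction energy at B3LYP-D3(BJ)/def2-SVP; a difference of 1.0 kcal/mol or less is too close to call; above that, the lower reaction energy is the more negative or less positive one; both reaction energies are defined alike: the difference between the separate, relaxed molecules of the two sides, with the left-hand side subtracted.

The bromo member has a reaction energy of -51.1 kcal/mol in the gas phase, the methyl member one of -51.8 kcal/mol; the two differ by 0.7 kcal/mol: too close to call.

In a conductor-like polarizable continuum model of acetonitrile the bromo member shows a reaction energy of -54.2 kcal/mol, the methyl member one of -55.3 kcal/mol; the two differ by 1.1 kcal/mol, with the methyl member the lower.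

The methyl member's reaction energy less the bromo member's equals the energy of an exchange on paper, in which the methyl member's reaction runs forwards and the bromo member's backwards.

Putting the conductor-like model of acetonitrile in place of the gas phase shifts the bromo member's reaction energy by -3.1 kcal/mol and the methyl member's by -3.5 kcal/mol; the difference was -0.7 kcal/mol and becomes -1.1 kcal/mol: a change of 0.4 kcal/mol.

For this class the count runs over 570 pairs, which draw on 412 reactions: a pair's difference changes by a median of 0.3 kcal/mol, against 2.7 kcal/mol for a reaction energy alone, both as sizes; in eight pairs out of ten the change is 0.8 kcal/mol or less; a lower member can be named in the gas phase in 314 pairs: in the conductor-like model of acetonitrile the same member is lower in 288, the other in none, and the call is too close in 26; this pair is one of the pairs counted for the class.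

For a pair of the class that was not counted, take the difference as it stands in the gas phase and use that value in the conductor-like model of acetonitrile: eight pairs out of ten stay within 0.8 kcal/mol; of the 314 ranked pairs the ranking survives in 288; a difference changes by 0.3 kcal/mol in the median, a reaction energy on its own shifts by 2.7 kcal/mol: at least twice as much; agreement between the two settings is counted; the accuracy of the continuum model is a separate matter.

This pair: a change of 0.4 kcal/mol in the difference, within the 0.8 kcal/mol that covers eight pairs in ten; the call is too close in the gas phase; in the conductor-like model of acetonitrile the lower reaction energy belongs to the methyl member.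

How often such an estimate holds was counted on some computed cases of the class; for further cases it may hold less often.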